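What exactly do we mean by the barrier of this step, and how high is it?

Begin with the drawing: `C/[CH:1]=[CH:5]\[CH:3]=[O:2].CO[CH:7]=[CH2:6]>>CO[C@H:7]1[O:2][CH:3]=[CH:5][C@@H:1](C)[CH2:6]1`. In `C/[CH:1]=[CH:5]\[CH:3]=[O:2]` a methyl group sits on C1, and O2 is the aldehyde oxygen on C3. In `CO[CH:7]=[CH2:6]` a methoxy group sits on C7, and C6 is the bare methylene end. C1-C6 and O2-C7 form, and a ring of six atoms closes in the drawn product. C5-C3 rises to a double bond, while C3-O2, C1-C5 and C6-C7 each drop to a single bond. As drawn, from left to right, this step is a hetero-Diels-Alder reaction of a heterodiene with an alkene.

The forecaster reasoned that the methoxy group on C7 would supply the electronic push that would make the pairing work. It expected the methyl group on C1 to weaken the activation of the diene slightly. The forecaster judged that two new single bonds and a ring would pay for the double bonds given up. It expected the lost conjugation of the enal to temper that gain.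

To put numbers on this, we fix a convention. The level is ωB97M-V/def2-TZVP//B3LYP-D3(BJ)/def2-SVP in the gas phase, the energies are given in electronic energy and a barrier is counted from the separated molecules, unless something else is named. The calculation finds a barrier of 20.2 kcal/mol in electronic energy above the separated molecules at ωB97M-V/def2-TZVP//B3LYP-D3(BJ)/def2-SVP in the gas phase. The blind forecast of 18.5 kcal/mol for the barrier in electronic energy above the separated molecules at ωB97M-V/def2-TZVP//B3LYP-D3(BJ)/def2-SVP in the gas phase proved 1.7 kcal/mol too low, which counts as a hit.

Now keep the saddle point and change the kind of energy. Zero-point energy brings a barrier of 21.9 kcal/mol in electronic energy with zero-point energy above the separated molecules at ωB97M-V/def2-TZVP//B3LYP-D3(BJ)/def2-SVP in the gas phase. Enthalpy shows a barrier of 21.0 kcal/mol in enthalpy above the separated molecules at ωB97M-V/def2-TZVP//B3LYP-D3(BJ)/def2-SVP in the gas phase. Free energy then stands as a barrier of 35.0 kcal/mol in free energy (harmonic, 1 atm) above the separated molecules at ωB97M-V/def2-TZVP//B3LYP-D3(BJ)/def2-SVP in the gas phase.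

The treatment of low modes after Grimme places each vibration's entropy between that of a harmonic oscillator and that of a free rotor, the softer the vibration the closer to the rotor, while zero-point energy and enthalpy stay harmonic. With it, we arrive at a barrier of 35.2 kcal/mol in free energy (low modes after Grimme, 1 atm) above the separated molecules at ωB97M-V/def2-TZVP//B3LYP-D3(BJ)/def2-SVP in the gas phase. Changing the standard state turns these two into a barrier of 33.1 kcal/mol in free energy (harmonic, 1 M) above the separated molecules at ωB97M-V/def2-TZVP//B3LYP-D3(BJ)/def2-SVP in the gas phase and a barrier of 33.3 kcal/mol in free energy (low modes after Grimme, 1 M) above the separated molecules at ωB97M-V/def2-TZVP//B3LYP-D3(BJ)/def2-SVP in the gas phase.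

The method is the next thing to vary: with the saddle point and the minima on both sides kept as optimised at B3LYP-D3(BJ)/def2-SVP, the barrier in electronic energy above the separated molecules in the gas phase comes to 13.9 kcal/mol at B3LYP-D3(BJ)/def2-SVP, 17.3 kcal/mol at B3LYP-D3(BJ)/def2-TZVP, 17.0 kcal/mol at M06-2X/6-31G(d) and 20.2 kcal/mol at ωB97M-V/def2-TZVP. Taken one at a time, going from B3LYP-D3(BJ)/def2-SVP to B3LYP-D3(BJ)/def2-TZVP//B3LYP-D3(BJ)/def2-SVP, in electronic energy in the gas phase, raises the barrier, counted from the separated molecules, by 3.4 kcal/mol. Likewise, going from B3LYP-D3(BJ)/def2-SVP to M06-2X/6-31G(d)//B3LYP-D3(BJ)/def2-SVP, in electronic energy in the gas phase, raises the barrier, counted from the separated molecules, by 3.1 kcal/mol.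

Surroundings come last. Going from the gas phase to a conductor-like polarizable continuum model of acetonitrile at B3LYP-D3(BJ)/def2-SVP, in electronic energy, raises the barrier, counted from the separated molecules, by 1.2 kcal/mol. With the second model of that solvent, going from the gas phase to the SMD (solvation model based on density) continuum model of acetonitrile at B3LYP-D3(BJ)/def2-SVP, in electronic energy, moves the barrier, counted from the separated molecules, by 0.9 kcal/mol: the two values count as about the same. For the other solvent, going from the gas phase to a conductor-like polarizable continuum model of toluene at B3LYP-D3(BJ)/def2-SVP, in electronic energy, moves the barrier, counted from the separated molecules, by 0.7 kcal/mol: the two values count as about the same. Its second model gives this: going from the gas phase to the SMD (solvation model based on density) continuum model of toluene at B3LYP-D3(BJ)/def2-SVP, in electronic energy, moves the barrier, counted from the separated molecules, by 0.9 kcal/mol: the two values count as about the same.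

Where does the step lead? The path ends with a reaction energy of -31.8 kcal/mol in electronic energy between the minima at the two ends of the path at ωB97M-V/def2-TZVP//B3LYP-D3(BJ)/def2-SVP in the gas phase. The geometry's own method gives a reaction energy of -28.8 kcal/mol in electronic energy between the minima at the two ends of the path at B3LYP-D3(BJ)/def2-SVP in the gas phase. The two sides show a reaction energy of -34.3 kcal/mol in electronic energy between the separate, relaxed molecules of the two sides at ωB97M-V/def2-TZVP//B3LYP-D3(BJ)/def2-SVP in the gas phase. The blind forecast of -23.0 kcal/mol for the reaction energy in electronic energy between the separate, relaxed molecules of the two sides at ωB97M-V/def2-TZVP//B3LYP-D3(BJ)/def2-SVP in the gas phase proved 11.3 kcal/mol too high.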